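How far along its path does the saddle point of this step lie, and where does that position stand among the steps of its class?

At the reactant end of the path, before any bond has started to change, two separate molecules stand on the left of the reaction `F[C:2](=[CH2:6])[CH:1]=[O:5].CCO[CH:3]=[CH2:4]>>CCO[C@H:3]1[O:5][CH:1]=[C:2](F)[CH2:6][CH2:4]1`.

The step drawn here, read from left to right, is a hetero-Diels-Alder reaction of a heterodiene with an alkene.

The heterodiene is `[CH2:6]=[C:2](F)[CH:1]=[O:5]`, an aldehyde. Its carbonyl carbon C1 carries one hydrogen, is joined to O5 by a double bond and is joined to C2 by a single bond. C2 carries a fluorine atom and is joined by a double bond to C6, a methylene end. The alkene is `[CH2:4]=[CH:3]OCC`, ethyl vinyl ether, whose double bond joins C3 to C4. C3 carries one hydrogen and the ethoxy group, attached through the oxygen atom of that group, and C4 is a methylene end. The fluorine atom therefore stands on C2, an inner atom of the heterodiene, and the ethoxy group stands on C3, an end of the alkene.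

The two sides of the arrow give the bonds that change. C6-C4 forms, a new carbon-carbon bond between the two methylene ends. O5-C3 forms, a new carbon-oxygen bond between the oxygen atom of the heterodiene and the carbon that carries the ethoxy group. Two bonds form, and none breaks outright. Of the three double bonds drawn on the left, C6-C2 drops to a single bond, C1-O5 drops to a single bond and C4-C3 drops to a single bond. C2-C1, drawn single on the left, rises to a double bond.

The product is `CCO[C@@H:3]1[CH2:4][CH2:6][C:2](F)=[CH:1][O:5]1`, a ring of six atoms as drawn, running C3, O5, C1, C2, C6, C4 and back to C3. The one double bond of this ring joins C1 to C2, with the fluorine atom still on C2 and the hydrogen still on C1. C6 and C4 are now neighbouring methylene groups. C3 now carries the ethoxy group, O5 and one hydrogen, and it is a stereocentre as drawn.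

Between these two ends lies the saddle point, where the reacting atoms form a ring of six atoms and the shape of the transition state is endo.

Energies are electronic, at B3LYP-D3(BJ)/def2-SVP in the gas phase, counted from the complex of the two partners; how far a bond has come means the share made of its change in Wiberg bond order between the path's two ends.

16.0 kcal/mol up to the saddle point, -27.3 kcal/mol from end to end of the path.

At the saddle point C6-C4 measures 1.93 Å (bond order 0.54) and O5-C3 measures 2.53 Å (bond order 0.15).

The 165 steps of its class, computed alike, have a median of 35% for how far the two forming bonds have come at the saddle point, and eight of ten lie between 28% and 42%; here it is 35% on the mean: this step lies inside that span.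

Up to a reaction energy of -29.0 kcal/mol, their median, these steps make up the more downhill half, with saddle points at a median of 30%; the other half at 39%: in this class the bonds have come less far at the saddle points of the more downhill steps; this step is of the less downhill half.

Three classes computed alike, in the order of their median reaction energies, each with that median and with the median of how far the bonds have come at its saddle points: 196 steps of the kind a retro-Diels-Alder loss of dinitrogen from the bicyclic adduct of an azine and an alkene: -35.2 kcal/mol, 39%; this step's own class, 165 steps: -29.0 kcal/mol, 35%; 58 steps of the kind a 1,5-electrocyclisation of a vinyldiazo compound to a 3H-pyrazole: -2.4 kcal/mol, 41%.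

Over the steps of this step's class the bond in C6-C4's place is the further along at the saddle point in 63 of every 100, the one in O5-C3's place in 0; in 37 the two are level or no call can be made; in this step C6-C4 is the further along. At the more reliable ωB97M-V/def2-TZVP the median reaction energy for the 1,5-electrocyclisation of a vinyldiazo compound to a 3H-pyrazole would be about -9 kcal/mol in place of -2.4 kcal/mol.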